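`COC(=O)c1ccc([C@:4]2(C(F)(F)F)[CH2:9][C:1](=O)[O:6]2)cc1`

Look at the four-membered lactone ring in the starting material before anything else. C4 carries a trifluoromethyl group and a benzene ring, and that benzene ring has a methyl ester group at the position opposite C4. C4 is also bonded to the ring oxygen O6 and to C9, a plain methylene. C9 is bonded to C1, the carbonyl carbon of the lactone, and C1 closes the ring back to O6.

The step as drawn is `COC(=O)c1ccc([C@:4]2(C(F)(F)F)[CH2:9][C:1](=O)[O:6]2)cc1>>COC(=O)c1ccc([C:4](C(F)(F)F)=[O:6])cc1.O=[C:1]=[CH2:9]`.

As drawn, from left to right, this step is a [2+2] cycloreversion of a beta-lactone to a ketene and a carbonyl compound.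

Two bonds of the ring break, C9-C4 and O6-C1. C9-C1 rises to a double bond, which gives the ketene. C4-O6 rises to a double bond, which gives the trifluoromethyl ketone, with the ester group untouched on its benzene ring.

The saddle point of this step and the minima on both sides were optimised at B3LYP-D3(BJ)/def2-SVP, and every other level here is a single point on those geometries. The level is B3LYP-D3(BJ)/def2-SVP in the gas phase and the energies are given in electronic energy, unless something else is named; a barrier is counted from the reactant at its lowest located minimum.

Reading this result as a synthetic chemist, I have three questions. What does the dispersion term do to the barrier? What does a change of both functional and basis set do to it? And how high is the barrier at each level?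

Take the dispersion term to begin with, on the same basis set. At B3LYP-D3(BJ)/def2-SVP, in electronic energy, the D3(BJ) dispersion term moves the barrier, counted from the reactant at its lowest located minimum, by 0.9 kcal/mol, which counts as about the same.

Now for the change of functional and basis set. Set against B3LYP-D3(BJ)/def2-SVP, M06-2X/6-311+G(d,p)//B3LYP-D3(BJ)/def2-SVP raises the barrier, counted from the reactant at its lowest located minimum, by 4.8 kcal/mol, both in electronic energy in the gas phase.

That leaves the barriers themselves, for this one saddle point. With the saddle point and the minima on both sides kept as optimised at B3LYP-D3(BJ)/def2-SVP, the barrier in electronic energy above the reactant at its lowest located minimum in the gas phase comes to 53.1 kcal/mol at B3LYP-D3(BJ)/def2-SVP, 54.0 kcal/mol at B3LYP/def2-SVP and 57.9 kcal/mol at M06-2X/6-311+G(d,p).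

The two sides of the reaction can be put to the same levels. How far apart do the lactone and the pair of products lie? For the lactone against the ketone and the ketene, the calculation arrives at a reaction energy of 31.3 kcal/mol in electronic energy between the separate, relaxed molecules of the two sides at B3LYP-D3(BJ)/def2-SVP in the gas phase. Beside it stands a reaction energy of 25.8 kcal/mol in electronic energy between the separate, relaxed molecules of the two sides at B3LYP/def2-SVP//B3LYP-D3(BJ)/def2-SVP in the gas phase. The third value is a reaction energy of 31.5 kcal/mol in electronic energy between the separate, relaxed molecules of the two sides at M06-2X/6-311+G(d,p)//B3LYP-D3(BJ)/def2-SVP in the gas phase.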